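How does the boron get from carbon to oxygen in `C[B:9](C)[CH2:5][C:7](c1c(F)c(F)c(F)c(F)c1F)=[O:1]>>C[B:9](C)[O:1][C:7](c1c(F)c(F)c(F)c(F)c1F)=[CH2:5]`, and how high is the barrier for that step?

Start with the bonds that have to be made and broken: B9-O1 forms and B9-C5 breaks. Those are the only two links that appear or vanish. Now look at the left side of the arrow. B9 holds two methyl groups and the methylene carbon C5, which makes three carbon neighbours in all. C5 is joined to the carbonyl carbon C7, and C7 carries O1 through a double bond. C7 also bears a benzene ring whose five remaining ring positions each hold a fluorine atom. B9 reaches O1 only through C5 and C7, so those two atoms are not bonded in the reactant. The chain C5, C7, O1 is the track for the boron: it starts on one end of that chain and finishes on the other.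

Now the right side. B9 keeps both methyl groups and has O1 as its third neighbour, so boron still holds three bonds, with one carbon traded for an oxygen. O1 now bridges B9 and C7. C5 has parted from boron and carries two hydrogens at the end of a carbon-carbon double bond. The remaining change runs along the chain: C5-C7 rises to a double bond, and C7-O1 drops to a single bond. Those two bonds change their order, so neither counts as made or broken. The ring and its fluorine atoms stand unchanged on both sides of the arrow, and C7 keeps the ring throughout. Reactant and product have the same atoms, so they are isomers, and nothing enters or leaves. No formal charge stands on any atom on either side.

That leaves the question of how high the saddle point between these two structures lies.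

Each number in a solvent rests on single points at the gas-phase geometries, in electronic energy at B3LYP-D3(BJ)/def2-SVP, and is set against the gas phase; the barrier is counted from the minimum at the reactant end of the path; up to 0.5 kcal/mol counts as about the same.

For this step the calculation finds a barrier of 11.2 kcal/mol in the gas phase.

For acetonitrile, the conductor-like model raises the barrier by 1.0 kcal/mol; SMD raises it by 0.8 kcal/mol.

For toluene, the conductor-like model raises the barrier by 0.5 kcal/mol; SMD raises it by 0.6 kcal/mol: the first counts as about the same as in the gas phase.

Between the two solvents in the conductor-like model the barrier differs by 0.5 kcal/mol, which counts as about the same.

By charge is meant the IAO charge.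

The labelled atoms are B9, C5, C7 and O1 as drawn: B9-O1 forms, B9-C5 breaks, C5-C7 rises to a double bond and C7-O1 drops to a single bond.

The labelled atoms bear 0.12 e less charge, whatever its sign, at the transition state than at the reactant end of the path.

In every 100 steps computed alike whose labelled atoms bear over 0.10 e less charge, signs aside, at the transition state, acetonitrile in the conductor-like model lowers the barrier in 31, raises it in 34 and leaves it about the same in 35: this step belongs to the 34 with the higher barrier; in SMD acetonitrile raises this step's barrier.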